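`C=CC[N+:9](=[CH2:7])[O-:3].C[C:6]#[CH:8]>>C=CC[N:9]1[CH2:7][C:6](C)=[CH:8][O:3]1`

`C=CC[N+:9](=[CH2:7])[O-:3].OC[C:6]#[CH:8]>>C=CC[N:9]1[CH2:7][C:6](CO)=[CH:8][O:3]1`

Taken from left to right as drawn, the one reaction is a 1,3-dipolar cycloaddition of a nitrone to an alkyne and so is the other.

The single change between the two drawings is a hydroxyl group in place of one hydrogen on the substituent at C6: the methyl member carries a methyl group there, the hydroxymethyl member a hydroxymethyl group. Each left-hand side holds two separate molecules. One is the nitrone: N9 bears an allyl group, a double bond to the methylene carbon C7 and a single bond to O3, with a positive formal charge on N9 and a negative one on O3. The other is a terminal alkyne, with the triple bond between C6 and C8 and a hydrogen on C8. Each right-hand side is one molecule, a five-membered ring running N9, C7, C6, C8, O3, with no formal charges. Two new bonds close that ring: C7-C6 forms and O3-C8 forms. C7-N9 drops to a single bond, and C6-C8 drops to a double bond. The varied group stands directly on C6, an atom whose bonds change, on both sides: on an alkyne carbon at the left, on a ring carbon at the right. The hydroxyl oxygen of the hydroxymethyl member stands one carbon away from C6.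

Both reaction energies are defined alike: the difference between the separate, relaxed molecules of the two sides, with the left-hand side subtracted; two reaction energies within 1.0 kcal/mol of each other are too close to call; otherwise the more negative one is named as the lower; the four numbers rest on the structures optimised in the gas phase; the reaction energies compared are electronic ones, from the single level B3LYP-D3(BJ)/def2-SVP.

The methyl member has a reaction energy of -49.0 kcal/mol in the gas phase, the hydroxymethyl member one of -53.4 kcal/mol, so that the hydroxymethyl member lies 4.4 kcal/mol lower.

In a conductor-like polarizable continuum model of acetonitrile, -43.8 kcal/mol is computed as the reaction energy of the methyl member, -48.0 kcal/mol as that of the hydroxymethyl member, so that the hydroxymethyl member lies 4.2 kcal/mol lower.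

The difference, the hydroxymethyl member's reaction energy less the methyl member's, is what a formal exchange would cost or give: the hydroxymethyl member's reaction forwards together with the methyl member's backwards.

Between the gas phase and the conductor-like model of acetonitrile the shifts in reaction energy are +5.2 kcal/mol for the methyl member, +5.4 kcal/mol for the hydroxymethyl member; that takes the difference from -4.4 kcal/mol to -4.2 kcal/mol: a change of 0.2 kcal/mol.

For 301 pairs from 307 reactions of the class, 0.4 kcal/mol is the median size of a difference's change, 5.4 kcal/mol that of a reaction energy's shift; in eight pairs out of ten the change is 1.0 kcal/mol or less; 193 pairs can be ranked in the gas phase, and in the conductor-like model of acetonitrile the ranking is unchanged in 174, reversed in none and lost, as too close, in 19; this pair was itself counted.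

For a pair of the class that was not counted, the difference in the conductor-like model of acetonitrile can be put equal to the one in the gas phase, a rule that is off by 1.0 kcal/mol or less eight times out of ten; of the 193 ranked pairs the ranking survives in 174; for a single reaction energy the median shift is 5.4 kcal/mol, two times the difference's 0.4 kcal/mol or more; whether the continuum model is right in itself, these counts do not say.

This pair's own difference changes by 0.2 kcal/mol between the two settings, within the rule's 1.0 kcal/mol; in the gas phase as in the conductor-like model of acetonitrile, the lower reaction energy belongs to the hydroxymethyl member.

How often such an estimate holds was counted on some computed cases of the class; for further cases it may hold less often.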